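`o1[cH:5][cH:7][cH:9][cH:3]1.O=[N+]([O-])[CH:4]=[CH2:2]`

Notes to self on this step. Start from the drawing: C4 carries the nitro group and C2 is the bare methylene end of the alkene, while C3 and C5 are the two ring carbons joined to the oxygen of the five-membered ring, with C7 and C9 between them.

The reaction as drawn: `o1[cH:5][cH:7][cH:9][cH:3]1.O=[N+]([O-])[CH:4]=[CH2:2]>>O=[N+]([O-])[C@@H:4]1[C@H:3]2O[C@H:5]([CH:7]=[CH:9]2)[CH2:2]1`.

As drawn, from left to right, this step is a Diels-Alder reaction.

Two bonds form, C5-C2 and C3-C4. C7-C9 rises to a double bond, C5-C7 and C9-C3 each drop to a single bond, and C2-C4 drops to a single bond. In the product the oxygen bridges C3 and C5. The transition state here is the endo one, with a ring of six reacting atoms.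

How high should the climb be? The forecaster reasoned that an electron-rich ring and a strongly withdrawing nitro group would give a good frontier-orbital match. That match should put the barrier below that of an unactivated alkene with a carbocyclic diene. The forecaster argued that the ring would pay for giving up its stabilisation, and that this price should raise the barrier against simple dienes.

Where should the step end? Two pi bonds turning into two sigma bonds should be strongly favourable. The forecaster judged that the lost ring stabilisation and the price of the bridged skeleton would eat much of that gain. The reaction energy should still be clearly negative, and it should be smaller than for a cyclohexene-forming closure.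

Now the numbers. What follows is electronic energy at ωB97M-V/def2-TZVP on geometries from B3LYP-D3(BJ)/def2-SVP in the gas phase, with each barrier counted from the separated molecules, wherever nothing else is named.

For this saddle point the calculation arrives at a barrier of 15.3 kcal/mol above the separated molecules, in electronic energy at ωB97M-V/def2-TZVP//B3LYP-D3(BJ)/def2-SVP in the gas phase.

The blind forecast of 14.0 kcal/mol for the barrier in electronic energy above the separated molecules at ωB97M-V/def2-TZVP//B3LYP-D3(BJ)/def2-SVP in the gas phase turned out 1.3 kcal/mol too low, which counts as a hit.

Next, the same saddle point in the other kinds of energy, one step at a time. The first correction gives a barrier of 17.0 kcal/mol above the separated molecules, in electronic energy with zero-point energy at ωB97M-V/def2-TZVP//B3LYP-D3(BJ)/def2-SVP in the gas phase. Next on the ladder comes a barrier of 16.2 kcal/mol above the separated molecules, in enthalpy at ωB97M-V/def2-TZVP//B3LYP-D3(BJ)/def2-SVP in the gas phase.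

What comes next is the activation quantity that ties a barrier to a rate: the work it takes, at a set temperature and concentration, to bring the reactants to the saddle point.

The first such figure is a barrier of 29.5 kcal/mol above the separated molecules, in free energy (harmonic, 1 atm) at ωB97M-V/def2-TZVP//B3LYP-D3(BJ)/def2-SVP in the gas phase. A different treatment of the soft vibrations yields a barrier of 29.8 kcal/mol above the separated molecules, in free energy (low modes after Grimme, 1 atm) at ωB97M-V/def2-TZVP//B3LYP-D3(BJ)/def2-SVP in the gas phase. Going back to the plain treatment and changing the standard state gives a barrier of 27.6 kcal/mol above the separated molecules, in free energy (harmonic, 1 M) at ωB97M-V/def2-TZVP//B3LYP-D3(BJ)/def2-SVP in the gas phase. Both changes at once give a barrier of 27.9 kcal/mol above the separated molecules, in free energy (low modes after Grimme, 1 M) at ωB97M-V/def2-TZVP//B3LYP-D3(BJ)/def2-SVP in the gas phase.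

Last, where the step leads. The step ends with a reaction energy that comes to -16.6 kcal/mol between the separate, relaxed molecules of the two sides, in electronic energy at ωB97M-V/def2-TZVP//B3LYP-D3(BJ)/def2-SVP in the gas phase.

The blind forecast of -14.0 kcal/mol for the reaction energy in electronic energy between the separate, relaxed molecules of the two sides at ωB97M-V/def2-TZVP//B3LYP-D3(BJ)/def2-SVP in the gas phase turned out 2.6 kcal/mol too high.

The path itself has a reaction energy that comes to -11.6 kcal/mol between the minima at the two ends of the path, in electronic energy at ωB97M-V/def2-TZVP//B3LYP-D3(BJ)/def2-SVP in the gas phase.

The geometry method alone gives a reaction energy that comes to -5.7 kcal/mol between the minima at the two ends of the path, in electronic energy at B3LYP-D3(BJ)/def2-SVP in the gas phase.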